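What comes to a forecaster's mind first, seeing nothing but the structures? The reaction as drawn is `[CH:9]#[N+:8][CH2-:1].CCC[C:5]1=[CH:7]CCC1>>CCC[C@:5]12CCC[C@H:7]1[CH2:1][N:8]=[CH:9]2`. The step drawn here, read from left to right, is a 1,3-dipolar cycloaddition of a nitrile ylide to an alkene. Partner A is `[CH:9]#[N+:8][CH2-:1]`, which bears C1, N8 and C9, and partner B is `CCC[C:5]1=[CH:7]CCC1`, which bears C5 and C7. Two bonds form, C9-C5 and C1-C7, while N8-C9 drops from triple to double and the C5-C7 double bond drops to a single bond. C5 carries the propyl chain and C7 carries one hydrogen. The product has two five-membered rings that share one bond.

The forecaster pictured a three-atom dipole adding across that double bond. It reasoned that C1 would be the strongly nucleophilic end, probably a mistake since in a simple nitrile ylide that end is usually the nitrile carbon C9, and that C9 would have to bend from linearity before bonding. The forecaster expected C1 to reach the open C7 and C9 to close onto C5. C1-C7 should be well advanced at the transition state, while C9-C5 should still be long. The forecaster reasoned that bonding to a carbon about to become quaternary would cost energy. Formation of that centre on a trisubstituted alkene should raise the barrier above that of a simple terminal alkene. Because the dipole should be high in energy and the step strongly exothermic, the transition state should lie early on the path.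

Before any height can be weighed, the footing has to be fixed: here the level is ωB97M-V/def2-TZVP//B3LYP-D3(BJ)/def2-SVP in the gas phase, energies are told in electronic energy and a barrier is measured from the complex of the two partners, save where something else is named. What separates the two ends of the path? The step carries a reaction energy of -71.5 kcal/mol in electronic energy between the minima at the two ends of the path at ωB97M-V/def2-TZVP//B3LYP-D3(BJ)/def2-SVP in the gas phase. How high is the climb, and what is it made of? A first figure is a barrier of 7.3 kcal/mol in electronic energy above the separated molecules at B3LYP-D3(BJ)/def2-SVP in the gas phase. The 12.2 kcal/mol of electronic energy to distort partner A, the 6.5 kcal/mol of electronic energy to distort partner B and the electronic interaction energy of -11.4 kcal/mol between them add up to the barrier of 7.3 kcal/mol in electronic energy above the separated molecules at B3LYP-D3(BJ)/def2-SVP in the gas phase. Which partner pays for what? The electronic distortion energy of partner B at B3LYP-D3(BJ)/def2-SVP in the gas phase, 6.5 kcal/mol, is smaller than that of partner A, 12.2 kcal/mol. The height to weigh is a barrier of 13.6 kcal/mol in electronic energy above the complex of the two partners at ωB97M-V/def2-TZVP//B3LYP-D3(BJ)/def2-SVP in the gas phase. The blind forecast of 13.0 kcal/mol for the barrier in electronic energy above the complex of the two partners at ωB97M-V/def2-TZVP//B3LYP-D3(BJ)/def2-SVP in the gas phase turned out 0.6 kcal/mol too low, which counts as a hit.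

What has to be known next is the geometry at the saddle point. The optimised structure has C9-C5 measuring 2.43 Å at the transition state. The forecast of 2.65 Å for C9-C5 turned out 0.22 Å too long. Next comes C1-C7 measuring 2.44 Å. The forecast of 2.20 Å for C1-C7 turned out 0.24 Å too short. Set side by side, C9-C5 at the transition state, 2.43 Å, and C1-C7, 2.44 Å, are about the same. How long do these bonds become? The path closes with C9-C5 measuring 1.52 Å at the product end of the path and C1-C7 measuring 1.56 Å.

The next questions concern charge and bonding, and they need a definition: charges are IAO charges and bond orders are Wiberg bond orders in the IAO basis, at B3LYP-D3(BJ)/def2-SVP. Has charge passed between the partners at the saddle point? Partner A has given up 0.05 e of charge at the transition state, and partner B has taken up 0.05 e of charge at the transition state. Which orbital pairing stands closer in energy? The gap from the HOMO of partner A to the LUMO of partner B at B3LYP-D3(BJ)/def2-SVP, 6.4 eV, is larger than the gap from the HOMO of partner B to the LUMO of partner A at B3LYP-D3(BJ)/def2-SVP, 5.8 eV.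

And the bonds themselves? The saddle point carries a C9-C5 bond order of 0.23 at the transition state and a C1-C7 bond order of 0.25. Two further bonds belong here, with a C5-C7 bond order of 1.61 and an N8-C1 bond order of 1.45. Does one forming bond run ahead of the other? C1-C7 and C9-C5 are about equally far along at the transition state, and along the path C1-C7 and C9-C5 change together. The path has a single stage, with a synchronicity of 0.97 at the transition state. Where does that put the saddle point along the path? C9-C5 stands at 24% of its change in bond order at the transition state, and C1-C7 stands at 25% of its change in bond order. The two forming bonds have made 24% of their change in bond order on average. The blind forecast that the transition state would be early holds: the saddle point is early.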